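A: Start with what is drawn in `COC(=O)O[C@@H:7](C)[C:2](=O)[CH:9]=[N+:6]=[N-:8]`. C2 is a ketone carbon. On one side it carries C9, which bears a hydrogen and the diazo group through N6, with N8 at the end. On the other side it carries C7, a stereocentre with a methyl group and the oxygen of a methyl carbonate.

B: And the products?

A: They are `COC(=O)O[C@@H:7](C)[CH:9]=[C:2]=O` and `[N:6]#[N:8]`. C9-N6 breaks, C7-C2 breaks, and C7-C9 forms. C7 moves across from the carbonyl carbon to its neighbour while the two nitrogen atoms leave.

B: What would one say about the height of the climb from the structures alone?

A: The forecaster reasoned that everything depends on how well the migrating carbon supports the electron-poor centre developing at C9. It thought that a secondary carbon bearing an oxygen lone pair should migrate readily. The forecaster judged that the carbonate should weaken the oxygen's donation, so that its help would be moderate. It also expected the conformation needed for the shift to cost almost nothing. A climb below that of a plain methyl migration was therefore expected.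

B: And the energy of the whole step?

A: The forecaster argued that the new nitrogen triple bond should outweigh whatever stabilisation the diazo group gives up, so that the step would release a good deal of energy.

B: Before any energy, fix the convention.

A: For everything below, the level is ωB97M-V/def2-TZVP//B3LYP-D3(BJ)/def2-SVP in the gas phase and the energies are given in electronic energy, unless something else is named; a barrier is counted from the reactant at its lowest located minimum. For the shift of C7 the calculation finds a barrier of 36.2 kcal/mol in electronic energy above the reactant at its lowest located minimum at ωB97M-V/def2-TZVP//B3LYP-D3(BJ)/def2-SVP in the gas phase.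

B: How did the blind estimate stand against that?

A: The blind forecast of 27.0 kcal/mol for the barrier in electronic energy above the reactant at its lowest located minimum at ωB97M-V/def2-TZVP//B3LYP-D3(BJ)/def2-SVP in the gas phase came out 9.2 kcal/mol too low.

B: Is the lowest minimum the one from which the path starts?

A: The path has a starting point of its own, and counting from it yields a barrier of 35.0 kcal/mol in electronic energy above the minimum at the reactant end of the path at ωB97M-V/def2-TZVP//B3LYP-D3(BJ)/def2-SVP in the gas phase.

B: Now keep the geometries and change the level.

A: Side by side, on the geometries optimised at B3LYP-D3(BJ)/def2-SVP, the saddle point's and those of the minima on both sides, the barrier in electronic energy above the reactant at its lowest located minimum in the gas phase comes to 44.7 kcal/mol at B3LYP-D3(BJ)/def2-SVP, 41.4 kcal/mol at B3LYP-D3(BJ)/6-31G(d), 40.2 kcal/mol at M06-2X/def2-TZVP, 44.2 kcal/mol at PBE0-D3(BJ)/def2-TZVP and 36.2 kcal/mol at ωB97M-V/def2-TZVP.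

B: That leaves the energy of the reaction.

A: The separated ketene and dinitrogen come out with a -34.9 kcal/mol reaction energy in electronic energy between the separate, relaxed molecules of the two sides at ωB97M-V/def2-TZVP//B3LYP-D3(BJ)/def2-SVP in the gas phase. On this quantity, the blind forecast of -30.0 kcal/mol for the reaction energy in electronic energy between the separate, relaxed molecules of the two sides at ωB97M-V/def2-TZVP//B3LYP-D3(BJ)/def2-SVP in the gas phase came out 4.9 kcal/mol too high.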